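A: The bonds at stake are those of `N#CC[C@H:9]1[CH:7]=[CH:6][CH2:2][O:5][S@:8]1=O>>N#CC/[CH:9]=[CH:7]/[CH:6]=[CH2:2].O=[S:8]=[O:5]`: C9-S8 breaks and C2-O5 breaks.

B: What do those two bonds hold together?

A: A ring of six atoms as drawn, running C9, C7, C6, C2, O5, S8, with the cyanomethyl group on C9 and an oxygen double-bonded to S8 outside the ring. Cut at both places and the ring gives two molecules, `C=C/C=C/CC#N` and `O=S=O`.

B: Where does each ring atom end up?

A: S8 keeps both its oxygens, O5 among them. The four ring carbons stay in one chain, with the side arm still on C9.

B: And the bonds that remain in place?

A: C7-C6 drops to a single bond. C9-C7 rises to a double bond, C6-C2 rises to a double bond, and O5-S8 rises to a double bond as well.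

A: As drawn, from left to right, this step is a retro-hetero-Diels-Alder loss of sulfur dioxide from a sultine to a diene.

B: So how high is the barrier, and counted from where? How far does the figure move with the level of theory?

A: Start with the convention: the level is ωB97M-V/def2-TZVP//B3LYP-D3(BJ)/def2-SVP in the gas phase and the energies are given in electronic energy, unless something else is named; a barrier is counted from the reactant at its lowest located minimum. On that footing the calculation finds a 26.7 kcal/mol barrier in electronic energy above the reactant at its lowest located minimum at ωB97M-V/def2-TZVP//B3LYP-D3(BJ)/def2-SVP in the gas phase.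

B: The reactant end of the path is a minimum as well. What does a count from that point give?

A: From that starting point the saddle point comes out with a 26.0 kcal/mol barrier in electronic energy above the minimum at the reactant end of the path at ωB97M-V/def2-TZVP//B3LYP-D3(BJ)/def2-SVP in the gas phase.

B: Now keep the geometries and change the level. What does each one give?

A: On the geometries optimised at B3LYP-D3(BJ)/def2-SVP, the saddle point's and those of the minima on both sides, the barrier in electronic energy above the reactant at its lowest located minimum in the gas phase comes to 21.7 kcal/mol at B3LYP-D3(BJ)/def2-SVP, 29.1 kcal/mol at M06-2X/6-311+G(d,p), 23.2 kcal/mol at PBE0-D3(BJ)/def2-TZVP, 26.8 kcal/mol at ωB97X-D/6-311+G(d,p) and 26.7 kcal/mol at ωB97M-V/def2-TZVP.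

B: Take the geometry's own level as the reference. What shifts appear against it?

A: Set against B3LYP-D3(BJ)/def2-SVP, M06-2X/6-311+G(d,p)//B3LYP-D3(BJ)/def2-SVP raises the barrier, counted from the reactant at its lowest located minimum, by 7.4 kcal/mol, both in electronic energy in the gas phase.

B: Next?

A: Set against B3LYP-D3(BJ)/def2-SVP, PBE0-D3(BJ)/def2-TZVP//B3LYP-D3(BJ)/def2-SVP raises the barrier, counted from the reactant at its lowest located minimum, by 1.5 kcal/mol, both in electronic energy in the gas phase.

B: And the remaining one?

A: Set against B3LYP-D3(BJ)/def2-SVP, ωB97X-D/6-311+G(d,p)//B3LYP-D3(BJ)/def2-SVP raises the barrier, counted from the reactant at its lowest located minimum, by 5.1 kcal/mol, both in electronic energy in the gas phase.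

B: Where does the step lead?

A: The step has a reaction energy of 5.5 kcal/mol in electronic energy between the minima at the two ends of the path at ωB97M-V/def2-TZVP//B3LYP-D3(BJ)/def2-SVP in the gas phase.

B: The path has a reaction energy of 8.8 kcal/mol in electronic energy between the minima at the two ends of the path at B3LYP-D3(BJ)/def2-SVP in the gas phase.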